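A: In `C[Si](C)(C)[C:2]1=[CH:5][C@H:9](C)[C:7](=[O:3])[CH2:4]1` the carbonyl carbon C7 has two ring neighbours: C9, which carries a methyl group and one hydrogen, and C4, a methylene. The trimethylsilyl group stands on C2, and C2 is double-bonded to C5, which carries one hydrogen.

B: And the ring as a whole?

A: The drawn molecule is a five-membered ring ketone.

B: Which bonds change?

A: C9-C7 and C4-C7 break, and carbon monoxide, `[C-]#[O+]`, leaves. C9-C5 rises to a double bond, C2-C4 rises to a double bond, C7-O3 rises to a triple bond, and C5-C2 drops to a single bond.

B: Then where do the two paths part?

A: Those changes belong to both of them. The paths differ in the geometry of the new alkene at C5 and C9. The Z-alkene path is `C[Si](C)(C)[C:2]1=[CH:5][C@H:9](C)[C:7](=[O:3])[CH2:4]1>>C[Si](C)(C)[C:2](/[CH:5]=[CH:9]\C)=[CH2:4].[C-:7]#[O+:3]`, and it gives the diene `C=C(/C=C\C)[Si](C)(C)C`. The E-alkene path is `C[Si](C)(C)[C:2]1=[CH:5][C@H:9](C)[C:7](=[O:3])[CH2:4]1>>C[Si](C)(C)[C:2](/[CH:5]=[CH:9]/C)=[CH2:4].[C-:7]#[O+:3]`, and it gives the diene `C=C(/C=C/C)[Si](C)(C)C`.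

B: What would a forecast from the drawings alone say?

A: The forecaster pictured the two ring ends turning as the carbon monoxide departs. It reasoned that the methyl group on C9 would turn outward toward the E-alkene and inward toward the Z-alkene. It thought that the inward turn would press the methyl group against a hydrogen on C4. It judged that the outward turn would meet no such contact. It thought that the trimethylsilyl group on C2 would treat both turns alike. The forecaster expected that the E-alkene path would have the lower barrier, and it guessed a figure for the gap.

For the energies of this pair, the level is ωB97M-V/def2-TZVP//B3LYP-D3(BJ)/def2-SVP in the gas phase and the energies are given in electronic energy, unless something else is named; a barrier is counted from the reactant at its lowest located minimum. The blind forecast that the E-alkene path would have the lower barrier holds: the barrier in electronic energy above the reactant at its lowest located minimum at ωB97M-V/def2-TZVP//B3LYP-D3(BJ)/def2-SVP in the gas phase on the Z-alkene path, 60.4 kcal/mol, is higher than that on the E-alkene path, 54.5 kcal/mol. On the size of the gap, the blind forecast of 3.0 kcal/mol for the gap by which the E-alkene path would lie below the other, both barriers taken in electronic energy above the reactant at its lowest located minimum at ωB97M-V/def2-TZVP//B3LYP-D3(BJ)/def2-SVP in the gas phase, came out 2.9 kcal/mol too small.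

B: What is the computed gap, then?

A: The barrier in electronic energy above the reactant at its lowest located minimum at ωB97M-V/def2-TZVP//B3LYP-D3(BJ)/def2-SVP in the gas phase of the E-alkene path lies 5.9 kcal/mol below that of the Z-alkene path. The E-alkene path is favoured over the Z-alkene path, of the paths computed.

B: Now the saddle points. How do the two breaking bonds look there?

A: For the bond and charge data that come up here, the charges are IAO charges and the bond orders are of Wiberg's kind, in the IAO basis, at B3LYP-D3(BJ)/def2-SVP. The Z-alkene saddle point has 2.12 Å for C9-C7 and 2.16 Å for C4-C7 at the Z-alkene transition state. The E-alkene saddle point has 2.18 Å for C9-C7 and 2.08 Å for C4-C7 at the E-alkene transition state.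

B: Where does each saddle point stand along its path?

A: The transition state is central in both paths.

B: And the charges on the carbons at the breaking bonds?

A: The two paths are about the same in the charge on C9, the charge on C4 and the charge on C7, all at the transition state.

B: Set each breaking bond beside its partner on the other path.

A: C9-C7 at the Z-alkene transition state, 2.12 Å, is shorter than that bond at the E-alkene transition state, 2.18 Å, and C4-C7 at the E-alkene transition state, 2.08 Å, is shorter than that bond at the Z-alkene transition state, 2.16 Å.

B: Does the barrier go along with the C4-C7 distance at the transition state?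

A: In this pair the lower barrier in electronic energy above the reactant at its lowest located minimum at ωB97M-V/def2-TZVP//B3LYP-D3(BJ)/def2-SVP in the gas phase goes with the shorter C4-C7 distance at the transition state.

B: Now the reaction energies.

A: The reaction energy in electronic energy between the separate, relaxed molecules of the two sides at ωB97M-V/def2-TZVP//B3LYP-D3(BJ)/def2-SVP in the gas phase on the E-alkene path, 25.3 kcal/mol, is lower than that on the Z-alkene path, 27.6 kcal/mol.

B: Last, the barriers from the method used for the geometries?

A: The barrier in electronic energy above the reactant at its lowest located minimum at B3LYP-D3(BJ)/def2-SVP in the gas phase on the E-alkene path, 51.4 kcal/mol, is lower than that on the Z-alkene path, 56.8 kcal/mol.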